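Two trifluoromethyl groups sit next to the reacting atoms in `C[N+:5](=[CH2:8])[C-:1](C(F)(F)F)[C:9](C(F)(F)F)=[O:7]>>C[N:5]1[CH2:8][O:7][C:9](C(F)(F)F)=[C:1]1C(F)(F)F`: one on C1 and one on C9. C9 also carries the oxygen O7, drawn as a carbonyl oxygen. N5 bears a methyl group and is joined to C1 and to the methylene end C8. N5 has a formal positive charge and C1 a formal negative charge.

The step drawn here, read from left to right, is a ring closure of an acyl azomethine ylide to a 4-oxazoline.

Which bonds change in the drawing? One new bond closes the ring: C8-O7. C9-O7 drops to a single bond, N5-C8 drops to a single bond, and C1-C9 rises to a double bond. The ring of the product has five atoms, N5, C8, O7, C9 and C1, and neither formal charge remains there.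

How high is the barrier to this closure? The saddle point and the minima on both sides were optimised at B3LYP-D3(BJ)/def2-SVP, and every other level here is a single point on those geometries. The level is B3LYP-D3(BJ)/def2-SVP in the gas phase, the energies are given in electronic energy and a barrier is counted from the reactant at its lowest located minimum, unless something else is named. For this closure, the calculation finds a barrier of 5.9 kcal/mol at B3LYP-D3(BJ)/def2-SVP in the gas phase, in electronic energy, above the reactant at its lowest located minimum.

What do the other levels give for the same saddle point? Take first the two levels whose names differ from the geometry's own in the basis set alone. They give a barrier of 4.8 kcal/mol at B3LYP-D3(BJ)/6-31G(d)//B3LYP-D3(BJ)/def2-SVP in the gas phase, in electronic energy, above the reactant at its lowest located minimum and a barrier of 4.8 kcal/mol at B3LYP-D3(BJ)/def2-TZVP//B3LYP-D3(BJ)/def2-SVP in the gas phase, in electronic energy, above the reactant at its lowest located minimum. Next come two levels whose names differ in both parts. One has a barrier of 6.8 kcal/mol at M06-2X/6-31G(d)//B3LYP-D3(BJ)/def2-SVP in the gas phase, in electronic energy, above the reactant at its lowest located minimum, and the other has a barrier of 3.8 kcal/mol at ωB97X-D/6-311+G(d,p)//B3LYP-D3(BJ)/def2-SVP in the gas phase, in electronic energy, above the reactant at its lowest located minimum.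

What of the energy between the two ends of the step? The geometry's own level has a reaction energy of -8.0 kcal/mol at B3LYP-D3(BJ)/def2-SVP in the gas phase, in electronic energy, between the reactant and the product, each at its lowest located minimum. The two levels with another basis set give a reaction energy of -8.9 kcal/mol at B3LYP-D3(BJ)/6-31G(d)//B3LYP-D3(BJ)/def2-SVP in the gas phase, in electronic energy, between the reactant and the product, each at its lowest located minimum and a reaction energy of -7.5 kcal/mol at B3LYP-D3(BJ)/def2-TZVP//B3LYP-D3(BJ)/def2-SVP in the gas phase, in electronic energy, between the reactant and the product, each at its lowest located minimum. The remaining pair gives a reaction energy of -12.5 kcal/mol at M06-2X/6-31G(d)//B3LYP-D3(BJ)/def2-SVP in the gas phase, in electronic energy, between the reactant and the product, each at its lowest located minimum and a reaction energy of -11.7 kcal/mol at ωB97X-D/6-311+G(d,p)//B3LYP-D3(BJ)/def2-SVP in the gas phase, in electronic energy, between the reactant and the product, each at its lowest located minimum.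

How far does each barrier lie from the one at the geometry's own level? Taking the levels in the same order, with B3LYP-D3(BJ)/def2-SVP as the reference, B3LYP-D3(BJ)/6-31G(d)//B3LYP-D3(BJ)/def2-SVP gives a barrier, counted from the reactant at its lowest located minimum, that is 1.1 kcal/mol lower, in electronic energy in the gas phase. For the next single point, with B3LYP-D3(BJ)/def2-SVP as the reference, B3LYP-D3(BJ)/def2-TZVP//B3LYP-D3(BJ)/def2-SVP gives a barrier, counted from the reactant at its lowest located minimum, that is 1.1 kcal/mol lower, in electronic energy in the gas phase. Turning to the third, with B3LYP-D3(BJ)/def2-SVP as the reference, M06-2X/6-31G(d)//B3LYP-D3(BJ)/def2-SVP moves the barrier, counted from the reactant at its lowest located minimum, by no more than 0.9 kcal/mol, in electronic energy in the gas phase: the two values count as about the same. For the fourth, with B3LYP-D3(BJ)/def2-SVP as the reference, ωB97X-D/6-311+G(d,p)//B3LYP-D3(BJ)/def2-SVP gives a barrier, counted from the reactant at its lowest located minimum, that is 2.1 kcal/mol lower, in electronic energy in the gas phase.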